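Question: how high is the barrier of the step `COC[C:8]1=[CH:3][C:2](=O)[C@@H:5]1[Si](C)(C)C>>COC/[C:8]([CH:3]=[C:2]=O)=[CH:5]\[Si](C)(C)C`, and what does the word barrier mean for one and the same saddle point?

The reactant holds a four-membered ring. C2 carries the carbonyl oxygen, and its ring neighbour C5 carries a hydrogen and the trimethylsilyl group. C8, the other ring neighbour of C5, carries the methoxymethyl group and is double-bonded to C3. As drawn, C2-C5 breaks. In the product, C2-C3 rises to a double bond, C8-C5 rises to a double bond, and C3-C8 drops to a single bond. The step drawn here, read from left to right, is an electrocyclic ring opening of a cyclobutenone to a vinylketene.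

Three questions are open. How high does the saddle point stand above the reactant? How far does that figure move from one kind of energy to the next? From which point is it counted?

The level here is ωB97M-V/def2-TZVP//B3LYP-D3(BJ)/def2-SVP in the gas phase and the kind of energy electronic energy, save where another is named; a barrier is measured from the reactant at its lowest located minimum. For this saddle point the calculation arrives at a barrier of 28.9 kcal/mol above the reactant at its lowest located minimum, in electronic energy at ωB97M-V/def2-TZVP//B3LYP-D3(BJ)/def2-SVP in the gas phase.

The zero-point term comes first, and with it the step has a barrier of 27.3 kcal/mol above the reactant at its lowest located minimum, in electronic energy with zero-point energy at ωB97M-V/def2-TZVP//B3LYP-D3(BJ)/def2-SVP in the gas phase. For this term alone, going from electronic energy to electronic energy with zero-point energy at B3LYP-D3(BJ)/def2-SVP in the gas phase lowers the barrier, counted from the reactant at its lowest located minimum, by 1.6 kcal/mol. Enthalpy comes next, where the step has a barrier of 27.4 kcal/mol above the reactant at its lowest located minimum, in enthalpy at ωB97M-V/def2-TZVP//B3LYP-D3(BJ)/def2-SVP in the gas phase. Going from electronic energy to enthalpy at B3LYP-D3(BJ)/def2-SVP in the gas phase lowers the barrier, counted from the reactant at its lowest located minimum, by 1.5 kcal/mol. The harmonic treatment then gives the step a barrier of 27.1 kcal/mol above the reactant at its lowest located minimum, in free energy (harmonic, 1 atm) at ωB97M-V/def2-TZVP//B3LYP-D3(BJ)/def2-SVP in the gas phase. Treating the low modes after Grimme gives a barrier of 27.3 kcal/mol above the reactant at its lowest located minimum, in free energy (low modes after Grimme, 1 atm) at ωB97M-V/def2-TZVP//B3LYP-D3(BJ)/def2-SVP in the gas phase.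

The standard state of a free energy is the reference condition, a fixed pressure or a fixed concentration of each species, to which the value refers. For the other standard state, the harmonic treatment has a barrier of 27.1 kcal/mol above the reactant at its lowest located minimum, in free energy (harmonic, 1 M) at ωB97M-V/def2-TZVP//B3LYP-D3(BJ)/def2-SVP in the gas phase. The treatment after Grimme has a barrier of 27.3 kcal/mol above the reactant at its lowest located minimum, in free energy (low modes after Grimme, 1 M) at ωB97M-V/def2-TZVP//B3LYP-D3(BJ)/def2-SVP in the gas phase.

The count has a further possible starting point in the end of the path itself, and from there the calculation has a barrier of 28.9 kcal/mol above the minimum at the reactant end of the path, in electronic energy at ωB97M-V/def2-TZVP//B3LYP-D3(BJ)/def2-SVP in the gas phase.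

Where does the step lead?

The step shows a reaction energy of 0.7 kcal/mol between the minima at the two ends of the path, in electronic energy at ωB97M-V/def2-TZVP//B3LYP-D3(BJ)/def2-SVP in the gas phase.

It also shows a reaction energy of -0.7 kcal/mol between the minima at the two ends of the path, in electronic energy at B3LYP-D3(BJ)/def2-SVP in the gas phase.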